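As drawn, the reactant `C[C:2]1=[C:1](N)[NH:3][CH2:4][CH2:5]O1` is a six-membered ring that holds one oxygen and one nitrogen. C2 carries a methyl group and the ring oxygen, and it is joined by a double bond to C1. C1 carries an amino group outside the ring and the ring nitrogen N3, which bears one hydrogen. From N3 the ring continues through the methylene C4 and the methylene C5 to the oxygen. In the product `[CH2-:4]/[NH+:3]=[C:1](/N)[C@:2]1(C)[CH2:5]O1` the oxygen, C2 and C5 make up a three-membered ring, and C1 hangs on C2 as the centre of an open chain. N3 is drawn there with a positive formal charge and C4 as a terminal methylene with a negative one. The labelled reaction is `C[C:2]1=[C:1](N)[NH:3][CH2:4][CH2:5]O1>>C[C@:2]1(/[C:1](N)=[NH+:3]\[CH2-:4])O[CH2:5]1`. Two bonds carry the skeletal change: C5-C2 forms and C5-C4 breaks. The methylene next to the oxygen thus changes its carbon neighbour while it keeps its oxygen.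

From these structures the forecaster reasoned that the product is costly on several counts. It reasoned that a small ring is made, that the conjugation of the double bond with its heteroatom neighbours is given up, and that charges are separated with, as it mistakenly supposed, nothing to stabilise the carbanionic methylene, which is in fact conjugated with the adjacent iminium in an azomethine ylide. The barrier should on this reasoning be very high. The forecaster inferred that the transition state would be late. It also reasoned that C5 would have to pull away from C4 before it could reach C2, so the breaking bond should change before the forming one. The forecaster pictured one continuous passage through one transition state, and it expected no pause at an intermediate.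

To follow the path, two conventions are needed. For the energies, energies are given in electronic energy at B3LYP-D3(BJ)/def2-SVP in the gas phase, unless something else is named, and a barrier is counted from the minimum at the reactant end of the path. For the bonds, bond orders are Wiberg bond orders in the IAO basis and charges are IAO charges.

The place to look is C5 and its two carbon partners, C4 on one side and C2 on the other. 26% into the stretch of the path in which the bonds change, the electronic energy at B3LYP-D3(BJ)/def2-SVP in the gas phase stands at 52.9 kcal/mol above the minimum at the reactant end of the path; C5-C2 is 2.20 Å long (bond order 0.06), C5-C4 is 2.17 Å long (0.76). The next thing to look at is the same pair of distances at the top of the profile. 71% into that stretch the energy stands at 85.0 kcal/mol; C5-C2 is 1.93 Å long (bond order 0.47), C5-C4 is 2.65 Å long (0.35). This is the saddle point itself: the transition state comes at 71% of the stretch of the path in which the bonds change.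

How high is the climb? The path's own level yields a barrier in electronic energy above the minimum at the reactant end of the path at B3LYP-D3(BJ)/def2-SVP in the gas phase that comes to 85.0 kcal/mol. A single-point energy on the same geometries returns a barrier in electronic energy above the minimum at the reactant end of the path at ωB97M-V/def2-TZVP//B3LYP-D3(BJ)/def2-SVP in the gas phase that comes to 90.1 kcal/mol. Set against the path's own value, the blind forecast of 70.0 kcal/mol for the barrier in electronic energy above the minimum at the reactant end of the path at B3LYP-D3(BJ)/def2-SVP in the gas phase came out 15.0 kcal/mol too low.

Where the saddle point lies between the two ends is a separate question, and here the blind forecast that the transition state would be late does not hold: judged by how far the bond changes have come, the transition state is central.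

What can be said of the two bonds at that point is limited to this: C5-C4 is further along than C5-C2 at the transition state. As to the sequence along the whole path, the blind forecast that C5-C4 would change before C5-C2 along the path has the numbers leaning in its favour: they put C5-C4 ahead, though not by enough on every measure for a firm call.

The forecast that the path would run in one stage holds: the path has a single stage.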